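`COC(=O)CC(C)(C)[C:6]#[CH:2].C[S:3][OH:8]>>COC(=O)CC(C)(C)/[CH:6]=[CH:2]/[S@@:3](C)=[O:8]`

`CCC(=O)C(C)(C)[C:6]#[CH:2].C[S:3][OH:8]>>CCC(=O)C(C)(C)/[CH:6]=[CH:2]/[S@:3](C)=[O:8]`

The pair shown is made of two reactions of a single class: each time, from left to right as drawn, a syn addition of a sulfenic acid to an alkyne over five centres, giving the vinyl sulfoxide.

One thing separates the two alkynes: the group on the quaternary carbon bonded to C6. In the (methoxycarbonyl)methyl member that group is a methylene carrying a methyl ester; in the propanoyl member it is a ketone carbonyl carrying an ethyl group. The left-hand side of each reaction holds two separate molecules: the terminal alkyne, with C6 triply bonded to C2, and the sulfenic acid, with a methyl group on S3, S3 bonded to O8, and H8 on O8. The right-hand side holds one molecule, the vinyl sulfoxide. It has two bonds that the left-hand side does not have, C6-H8 and C2-S3, and O8-H8 is gone. C6-C2 is a double bond on the right-hand side, and the bond between sulfur and oxygen is drawn double there. The changed group stands on none of these atoms but on a neighbour of C6, on either side. Its point of attachment lies two bonds from C6. The ketone carbonyl carbon of the propanoyl member occupies that position; in the (methoxycarbonyl)methyl member the methylene does, and the ester carbonyl carbon lies three bonds from C6.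

A reaction energy is, for both members, the difference between the separate, relaxed molecules of the two sides, left-hand side subtracted from right-hand side; a difference of 1.0 kcal/mol or less is too close to call; above that, the lower reaction energy is the more negative or less positive one; the reaction energies compared are electronic ones, for the gas phase; structures are not part of the comparison: reactants and products are those optimised at B3LYP-D3(BJ)/def2-SVP for both levels.

At B3LYP/def2-SVP the (methoxycarbonyl)methyl member shows a reaction energy of -19.8 kcal/mol, the propanoyl member one of -19.1 kcal/mol: too close to call, the difference being 0.7 kcal/mol.

For the reaction energy at B3LYP-D3(BJ)/def2-SVP the calculation returns -28.5 kcal/mol for the (methoxycarbonyl)methyl member and -25.5 kcal/mol for the propanoyl member; the (methoxycarbonyl)methyl member's reaction energy is the lower of the two, by 3.0 kcal/mol.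

The propanoyl member's reaction energy less the (methoxycarbonyl)methyl member's equals the energy of an exchange on paper, in which the propanoyl member's reaction runs forwards and the (methoxycarbonyl)methyl member's backwards.

The (methoxycarbonyl)methyl member's reaction energy shifts by -8.7 kcal/mol between B3LYP/def2-SVP and B3LYP-D3(BJ)/def2-SVP; the propanoyl member's shifts by -6.4 kcal/mol; the difference was +0.7 kcal/mol and becomes +3.0 kcal/mol: a change of 2.3 kcal/mol.

From 172 reactions of this class 217 pairs were formed and counted: a reaction energy shifts by 6.9 kcal/mol in the median, a difference by 0.4 kcal/mol (sizes only); eight in ten differences change by 0.9 kcal/mol at most; 141 pairs can be ranked at B3LYP/def2-SVP, and at B3LYP-D3(BJ)/def2-SVP the ranking is unchanged in 129, reversed in none and lost, as too close, in 12; this pair is one of the pairs counted for the class.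

For one more pair from the class, carry the difference at B3LYP/def2-SVP over unchanged; eight times out of ten the difference at B3LYP-D3(BJ)/def2-SVP lies within 0.9 kcal/mol of that; the ranking is kept in 129 of 141 ranked pairs; for a single reaction energy the median shift is 6.9 kcal/mol: at least twice a difference's 0.4 kcal/mol; the counts compare one setting with the other and give no verdict on either level.

The rule, applied to this pair, misses by 2.3 kcal/mol, outside the 0.9 kcal/mol allowed; the call is too close at B3LYP/def2-SVP; at B3LYP-D3(BJ)/def2-SVP the lower reaction energy belongs to the (methoxycarbonyl)methyl member.

How often such an estimate holds was counted on some computed cases of the class; for further cases it may hold less often.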